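The reaction `CC(C)/[CH:7]=[S+:3]/[O-:6].CC/[CH:4]=[CH:8]\C>>CC[C@@H:4]1[C@H:7](C(C)C)[S:3][O:6][C@@H:8]1C` joins a dipole to an alkene. The dipole carries an isopropyl group on C7, with S3 in the middle and O6 at its other end. The alkene carries a methyl group on C8 and an ethyl group on C4. C7-C4 and O6-C8 form, and a ring of five atoms closes.

The second member, the 3-furyl member, takes `C/[CH:8]=[CH:4]\c1ccoc1` as its alkene. The one change is the group on C4, and C4 is itself an atom of the new bond C7-C4.

What should this change do to the barrier? The forecaster reasoned that an ethyl group would offer the forming bonds no orbital help. It reasoned that a 3-furyl ring in conjugation with the alkene would improve the orbital match with the dipole. The forecaster assumed that conjugation would also make the furyl alkene slightly more stable as a reactant, and that this would eat into the gain. The forecaster concluded that the 3-furyl member would have the lower barrier, and that the gap would have a definite size.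

The level is ωB97M-V/def2-TZVP//B3LYP-D3(BJ)/def2-SVP in the gas phase and the energies are given in electronic energy, unless something else is named; a barrier is counted from the separated molecules. On the direction of the effect, the blind forecast that the 3-furyl member would have the lower barrier holds: the barrier in electronic energy above the separated molecules at ωB97M-V/def2-TZVP//B3LYP-D3(BJ)/def2-SVP in the gas phase for the ethyl member, 20.0 kcal/mol, is higher than that for the 3-furyl member, 17.9 kcal/mol. The blind forecast of 2.5 kcal/mol for the gap by which the 3-furyl member would lie below the other, both barriers taken in electronic energy above the separated molecules at ωB97M-V/def2-TZVP//B3LYP-D3(BJ)/def2-SVP in the gas phase, came out 0.4 kcal/mol too large, which counts as a hit. In the calculation, the barrier in electronic energy above the separated molecules at ωB97M-V/def2-TZVP//B3LYP-D3(BJ)/def2-SVP in the gas phase of the 3-furyl member lies 2.1 kcal/mol below that of the ethyl member. Beside that stands a second pair of barriers: the barrier in electronic energy above the separated molecules at B3LYP-D3(BJ)/def2-SVP in the gas phase for the ethyl member, 9.1 kcal/mol, is higher than that for the 3-furyl member, 6.7 kcal/mol.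

What do the two transition states look like? Charges are IAO charges and bond orders are Wiberg bond orders in the IAO basis, at B3LYP-D3(BJ)/def2-SVP. The changed group stands on C4. The question goes to the bond that this atom enters, and there C7-C4 at the transition state of the ethyl member, 2.21 Å, is shorter than that bond at the transition state of the 3-furyl member, 2.27 Å. At the other end of the dipole stands the second new bond, and there O6-C8 at the transition state of the ethyl member, 2.19 Å, is longer than that bond at the transition state of the 3-furyl member, 2.07 Å.

How evenly do the two bonds come along? O6-C8 and C7-C4 are about equally far along at the transition state of the 3-furyl member, and the transition state is early in both members.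

The charges on the reacting carbon atoms come next. The atom with the changed group shows C4 with a charge of -0.16 e at the transition state of the ethyl member and C4 with a charge of -0.18 e at the transition state of the 3-furyl member. Then the partner atoms: the charge on C7 at the transition state of the ethyl member, -0.27 e, and that at the transition state of the 3-furyl member, -0.26 e, are about the same, and the charge on C8 at the transition state of the ethyl member, -0.04 e, is more negative than that at the transition state of the 3-furyl member, -0.01 e.

Where does the step end? The product ring stands there, and the reaction energy in electronic energy between the separate, relaxed molecules of the two sides at ωB97M-V/def2-TZVP//B3LYP-D3(BJ)/def2-SVP in the gas phase for the 3-furyl member, -37.8 kcal/mol, is lower than that for the ethyl member, -35.4 kcal/mol.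

Does the barrier go along with a bond distance at the transition state here?

In this pair the lower barrier in electronic energy above the separated molecules at ωB97M-V/def2-TZVP//B3LYP-D3(BJ)/def2-SVP in the gas phase goes with the shorter O6-C8 distance at the transition state.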